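`C1C[N+:2]([O-:1])=[CH:9]C1.C/[CH:5]=[CH:6]/C=O>>C[C@H:5]1[C@H:9]2CCC[N:2]2[O:1][C@@H:6]1C=O`

`C1C[N+:2]([O-:1])=[CH:9]C1.C/[CH:5]=[CH:6]/[N+](=O)[O-]>>C[C@H:5]1[C@H:9]2CCC[N:2]2[O:1][C@@H:6]1[N+](=O)[O-]`

As drawn, from left to right, either reaction is a 1,3-dipolar cycloaddition of a nitrone to an alkene.

Same in both: the nitrone `[O-:1][N+:2]1=[CH:9]CCC1`, a ring of five atoms, four carbons plus N2. N2 carries O1 and is double-bonded to C9, so O1, N2 and C9 make up the three-atom unit that reacts. Same again: the alkene's double bond between C5 and C6, trans as drawn, with a methyl group on C5. The partner in the formyl member is `C/C=C/C=O`, and the partner in the nitro member is `C/C=C/[N+](=O)[O-]`.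

Bonds, for both reactions: C9-C5 forms and O1-C6 forms. C9-N2 drops to a single bond, and so does C5-C6. No bond breaks in the drawing.

The one change is the group on C6: formyl in the formyl member, nitro in the nitro member. C6 is an end of the new O1-C6 bond, so the group sits directly on an atom that gains a bond.

Products: `C[C@H:5]1[C@H:9]2CCC[N:2]2[O:1][C@@H:6]1C=O` and `C[C@H:5]1[C@H:9]2CCC[N:2]2[O:1][C@@H:6]1[N+](=O)[O-]`. Each has a new ring of five atoms, O1, N2, C9, C5 and C6, fused to the original ring along C9-N2, with stereocentres at C5, C6 and C9.

One set of geometries, from B3LYP-D3(BJ)/def2-SVP, serves both levels; two barriers that lie 1.0 kcal/mol or less apart count as too close to call; either member's barrier starts from the separated molecules; all barriers here are electronic energies in the gas phase. Each member's transition state is the exo one; the endo paths are not compared here.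

At B3LYP/def2-SVP one finds a barrier of 14.5 kcal/mol for the formyl member and of 13.2 kcal/mol for the nitro member; between the two lies a gap of 1.3 kcal/mol, the nitro member being the lower.

For the formyl member the barrier at B3LYP-D3(BJ)/def2-SVP is 5.5 kcal/mol, for the nitro member it is 4.3 kcal/mol, a gap of 1.2 kcal/mol with the nitro member as the lower.

Going from B3LYP/def2-SVP to B3LYP-D3(BJ)/def2-SVP, the barrier of the formyl member moves by -9.0 kcal/mol, that of the nitro member by -8.9 kcal/mol; the gap between the two, counted as the nitro member's barrier less the formyl member's, changes from -1.3 kcal/mol to -1.2 kcal/mol, by 0.1 kcal/mol.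

Taking the counted pairs of the class together, 211 pairs of 286 reactions, a barrier's move has a median size of 8.6 kcal/mol, a gap's move one of 0.5 kcal/mol, and eight of ten gaps move by no more than 1.0 kcal/mol; 134 of the pairs have a gap that is called at B3LYP/def2-SVP: at B3LYP-D3(BJ)/def2-SVP the order is kept in 121 of these, turned round in none and too close to call in 13; this pair is one of those counted.

With a further pair of the class in view, the gap at B3LYP-D3(BJ)/def2-SVP is estimated as the gap at B3LYP/def2-SVP, plus or minus 1.0 kcal/mol in eight cases of ten; the barriers themselves move at least twice as far: 8.6 kcal/mol in the median against 0.5 kcal/mol; these numbers are on the change of level alone, not on how true either level is.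

This pair's own move of the gap, 0.1 kcal/mol, lies within the 1.0 kcal/mol that covers eight cases of ten; the pair's order holds: the nitro member has the lower barrier at B3LYP/def2-SVP and at B3LYP-D3(BJ)/def2-SVP.

How often such an estimate holds was counted on some computed cases of the class; for further cases it may hold less often.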